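Bonds that change in `CC(=O)[N-:6][N+:2](C)=[CH2:1].CC(=O)N[CH:5]=[CH2:7]>>CC(=O)N[C@H:5]1[CH2:1][N:2](C)[N:6](C(C)=O)[CH2:7]1`: C1-C5 is a new bond, N6-C7 is a new bond, C1-N2 drops to a single bond, and C5-C7 drops to a single bond. So two bonds form, two double bonds become single, and nothing on the list breaks outright.

Start with `[CH2:1]=[N+:2](C)[N-:6]C(C)=O` and read along its chain. C1 is a methylene end, double-bonded to N2. N2 carries a methyl group and the formal plus charge. N6 sits on N2, and it carries the formal minus charge and an acetyl group. That gives three atoms in a row, C1, N2 and N6, and the two ends of the row are C1 and N6.

The other partner, `[CH2:7]=[CH:5]NC(C)=O`, brings the double bond C5-C7. C5 carries the acetamido group and one hydrogen, and C7 is a methylene end with no substituent.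

Now pair up the ends: C1 meets C5 and N6 meets C7. Walking round the new ring gives C5, C1, N2, N6, C7 and back to C5. The product `CC(=O)N[C@H]1CN(C)N(C(C)=O)C1` holds a saturated ring of five atoms, three carbons and two adjacent nitrogens.

Bookkeeping, atom by atom. In the product, C1 has its two hydrogens, N2 and C5. C5 has its hydrogen, the amide nitrogen, C1 and C7. C7 has its two hydrogens, C5 and N6. N2 has three single bonds, to C1, N6 and the methyl group. N6 has three single bonds, to N2, C7 and the acetyl carbon. Both formal charges are gone, and C5 is the one stereocentre as drawn. The bonds inside the acetyl groups, the methyl group and the amide are absent from the list of changes, so these groups just ride along. The transition state for this pairing of ends has the exo shape.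

Energies are electronic, at B3LYP-D3(BJ)/def2-SVP; the barrier is counted from the complex of the two partners; each number in a solvent rests on single points at the gas-phase geometries and is set against the gas phase; 0.5 kcal/mol or less counts as about the same. The calculation gives this step a barrier of 18.9 kcal/mol in the gas phase. Acetonitrile raises the barrier by 0.2 kcal/mol in the conductor-like model and raises it by 0.3 kcal/mol in SMD: both count as about the same as in the gas phase. Toluene raises the barrier by 0.1 kcal/mol in the conductor-like model and raises it by 0.6 kcal/mol in SMD: the first counts as about the same as in the gas phase. Acetonitrile and toluene leave the barrier 0.1 kcal/mol apart, which counts as about the same, both in the conductor-like model. Charges are IAO charges. The labelled atoms are C1, N2 and N6 of the chain plus C5 and C7 of the alkene part, and at them C1-C5 and N6-C7 form, and C1-N2 and C5-C7 each drop to a single bond. The labelled atoms bear 0.24 e less charge, whatever its sign, at the transition state than at the reactant end of the path. Of every 100 of the 7,221 steps computed alike whose labelled atoms bear over 0.10 e less charge, signs aside, at the transition state, acetonitrile in the conductor-like model lowers the barrier in 31, leaves it about the same in 37 and raises it in 32: this step is one of the 37 with about the same barrier; in SMD acetonitrile leaves this step's barrier about the same.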